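Question: for the rearrangement `CO[C:4](=[CH2:9])[O:8][CH2:2]/[CH:3]=[CH:6]/OC(F)(F)F>>CO[C:4]([CH2:9][C@H:6](OC(F)(F)F)[CH:3]=[CH2:2])=[O:8]`, what does the phrase "the barrier" stand for, and which numbers can be quoted under that name?

The bonds change in a ring of six reacting atoms, C9, C4, O8, C2, C3 and C6, and this ring has the chair shape at the transition state. The drawn structures show what happens around it. C9-C6 forms, joining the methylene end to the carbon that bears the trifluoromethoxy group. O8-C2 breaks. C4-O8 rises to a double bond, and C2-C3 rises to a double bond. C9-C4 drops to a single bond, and C3-C6 drops to a single bond. The reactant `[CH2:9]=[C:4](OC)[O:8][CH2:2]/[CH:3]=[CH:6]/OC(F)(F)F` thereby turns into the methyl ester `[CH2:2]=[CH:3][C@H:6]([CH2:9][C:4](=[O:8])OC)OC(F)(F)F`, in which C6 is a stereocentre and C2 is a terminal methylene end. There is one molecule on each side of the arrow.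

Three questions are open. From where is the climb counted? What do other levels of theory give on the same geometries? What do the continuum models of acetonitrile and toluene do to the number?

A convention comes in front of any energy: what follows is electronic energy at ωB97M-V/def2-TZVP on geometries from B3LYP-D3(BJ)/def2-SVP in the gas phase wherever nothing else is named, with each barrier counted from the reactant at its lowest located minimum. Under that convention the calculation yields a barrier in electronic energy above the reactant at its lowest located minimum at ωB97M-V/def2-TZVP//B3LYP-D3(BJ)/def2-SVP in the gas phase that comes to 25.8 kcal/mol.

Now the starting point. The path that leads back from the saddle point ends in a minimum of its own, and counting from that minimum brings a barrier in electronic energy above the minimum at the reactant end of the path at ωB97M-V/def2-TZVP//B3LYP-D3(BJ)/def2-SVP in the gas phase that comes to 21.9 kcal/mol.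

Now the level of theory. Side by side, with the saddle point and the minima on both sides kept as optimised at B3LYP-D3(BJ)/def2-SVP, the barrier in electronic energy above the reactant at its lowest located minimum in the gas phase comes to 20.9 kcal/mol at B3LYP-D3(BJ)/def2-SVP, 26.6 kcal/mol at M06-2X/def2-TZVP, 25.9 kcal/mol at ωB97X-D/def2-TZVP and 25.8 kcal/mol at ωB97M-V/def2-TZVP. Set against the geometry's own level, going from B3LYP-D3(BJ)/def2-SVP to M06-2X/def2-TZVP//B3LYP-D3(BJ)/def2-SVP, in electronic energy in the gas phase, raises the barrier, counted from the reactant at its lowest located minimum, by 5.8 kcal/mol. In the same way, going from B3LYP-D3(BJ)/def2-SVP to ωB97X-D/def2-TZVP//B3LYP-D3(BJ)/def2-SVP, in electronic energy in the gas phase, raises the barrier, counted from the reactant at its lowest located minimum, by 5.1 kcal/mol.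

The media come at the end, each with two continuum models. For acetonitrile, going from the gas phase to a conductor-like polarizable continuum model of acetonitrile at B3LYP-D3(BJ)/def2-SVP, in electronic energy, moves the barrier, counted from the reactant at its lowest located minimum, by 0.8 kcal/mol, which counts as about the same. With the other model of that solvent, going from the gas phase to the SMD (solvation model based on density) continuum model of acetonitrile at B3LYP-D3(BJ)/def2-SVP, in electronic energy, moves the barrier, counted from the reactant at its lowest located minimum, by 0.4 kcal/mol, which counts as about the same. For toluene, going from the gas phase to a conductor-like polarizable continuum model of toluene at B3LYP-D3(BJ)/def2-SVP, in electronic energy, moves the barrier, counted from the reactant at its lowest located minimum, by 0.4 kcal/mol, which counts as about the same. Finally, going from the gas phase to the SMD (solvation model based on density) continuum model of toluene at B3LYP-D3(BJ)/def2-SVP, in electronic energy, moves the barrier, counted from the reactant at its lowest located minimum, by 0.2 kcal/mol, which counts as about the same.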